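How high a barrier stands between these two structures? Here is the step as drawn: `c1c(ccc(NC(COc2ccc(OC[CH:3]=[CH2:1])[c:9]c2C(C)(C)C)=O)c1)O>>c1cc(c(C(C)(C)C)[c:9]2[CH2:1][CH:3]COc21)OCC(=O)Nc1ccc(cc1)O`. The step is an attack of an aryl radical on an allyl group that closes a six-membered ring. I read the left side. C9 is a ring carbon that carries no hydrogen and has a free valence. Its two ring neighbours carry the tert-butyl group and the allyl oxygen. The allyl chain runs from that oxygen through a methylene to C3, and C3 is double-bonded to the terminal carbon C1. The other arm, with its amide and phenol ring, is the same on both sides. Now the right side. C1-C9 forms. C1-C3 turns into a single bond. No bond breaks as drawn. C3 carries the free valence in the product. The new ring runs through C9, C1, C3, the methylene and the oxygen. I have my bonds, so I turn to geometry. How long is the double bond in the reactant? I note C1-C3 of length 1.32 Å at the reactant end. How close do C1 and C9 come at the saddle point? Here I read C1-C9 measuring 2.27 Å at the saddle, beside C1-C3 at 1.35 Å in the transition state. And the closed ring? I find C1-C9 at 1.52 Å at the product end, with C1-C3 at 1.48 Å at the path's product end. Now the energies. A neural network potential named OrbMol v2 supplied energies and structures. For my accounting, numbers mean gas-phase electronic energy, counted from the reactant-side minimum. Between the two structures stands a barrier that comes to 12.5 kcal/mol. Where does the step finish? The calculation puts it at a reaction energy that comes to -24.8 kcal/mol from one end of the path to the other. A single initial conformer underlies the barrier. The potential approximates ωB97M-V/def2-TZVPD.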